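`C[S:7](C)=O.CC(C)[C:2](=[O:4])[O:9][OH:5]`

Take nothing on trust; start with what the drawing shows. S7 carries two methyl groups and one doubly bonded oxygen. In the other molecule, C2 carries an isopropyl group, a doubly bonded O4 and a singly bonded O9; O9 is joined to O5, and O5 carries H5. The step as drawn is `C[S:7](C)=O.CC(C)[C:2](=[O:4])[O:9][OH:5]>>C[S:7](C)(=O)=[O:5].CC(C)[C:2]([OH:4])=[O:9]`. As drawn, from left to right, this step is an oxidation of a sulfoxide to a sulfone by a peracid.

Now read the two sides against each other. S7-O5 forms and H5-O4 forms; O5-H5 breaks and O5-O9 breaks. At C2, O9-C2 rises to a double bond and C2-O4 drops to a single bond. So O5 ends on S7 and H5 ends on O4. The drawing gives no timing for any of this.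

Two conventions are needed before anything is tested. Unless something else is named, an energy here is an electronic energy at B3LYP-D3(BJ)/def2-SVP in the gas phase, and a barrier is counted from the complex of the two partners. By bond order is meant the Wiberg bond order in the IAO basis, by charge the IAO charge.

Start with S7 and O5: how far apart do they stand at a point on the climb, and where is H5? At 26% of the stretch of the path in which the bonds change the electronic energy at B3LYP-D3(BJ)/def2-SVP in the gas phase is 11.7 kcal/mol above the complex of the two partners, with S7-O5 at 2.24 Å (bond order 0.21), H5-O4 at 1.68 Å (0.12), O5-H5 at 1.00 Å (0.73), O5-O9 at 1.66 Å (0.69).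

Where does the transition state lie for this move of O5? The transition state lies at 43% of the stretch of the path in which the bonds change. And how far have the bonds at O5 come there? Judged by how far the bond changes have come at the transition state, 25% on average (under 40% early, over 60% late), the transition state is early; the per cent of the stretch says where it lies on the way, which is another measure.

How high is the barrier to this move of O5? For O5 at that saddle point the calculation gives a barrier in electronic energy above the complex of the two partners at B3LYP-D3(BJ)/def2-SVP in the gas phase that comes to 13.4 kcal/mol. Beside it, for the same move of O5, stands a barrier in electronic energy above the complex of the two partners at ωB97M-V/def2-TZVP//B3LYP-D3(BJ)/def2-SVP in the gas phase that comes to 22.2 kcal/mol.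

Do the bonds at O5 change together, or one after the other, with O5-O9 set against each of the rest? Along the path O5-O9 changes before S7-O5; along the path H5-O4 lags behind O5-O9; along the path O5-H5 lags behind O5-O9. Where exactly along the stretch does O5-O9 reach its midpoint, and where does S7-O5? O5-O9 is half changed at 43% of the stretch of the path in which the bonds change, and S7-O5 is half changed at 63% of that stretch.

What of H5, passing between O5 and O4: do its two bonds move as a pair? Along the path H5-O4 and O5-H5 change together. And where do those two reach their midpoints? H5-O4 is half changed at 85% of the stretch of the path in which the bonds change, and O5-H5 is half changed at 86% of that stretch. For the atoms S7, O5, O4 and H5, along the path the bonds change in one stage.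

What is left of O5-O9 at the last point worth checking, and does the former H5 now sit on O4? At 99% of the stretch of the path in which the bonds change the electronic energy at B3LYP-D3(BJ)/def2-SVP in the gas phase is 25.7 kcal/mol below the complex of the two partners, with S7-O5 at 1.64 Å (bond order 0.99), H5-O4 at 1.01 Å (0.68), O5-H5 at 1.58 Å (0.17), O5-O9 at 2.27 Å (0.03). The point at 99% of that stretch is not the path's end: its energy stands 40.4 kcal/mol above the minimum at the product end of the path. In the calculation the step has a -66.1 kcal/mol reaction energy in electronic energy between the minima at the two ends of the path at B3LYP-D3(BJ)/def2-SVP in the gas phase. A basis as small as def2-SVP describes oxidised sulfur poorly. B3LYP-D3(BJ)/def2-SVP puts this step's reaction energy too high: on the same geometries ωB97M-V/def2-TZVP gives -80.2 kcal/mol.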